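In `C1CC1[N+:9](=[CH2:3])[O-:7]` a cyclopropyl group sits on N9, the middle atom of the dipole, with C3 as a bare methylene end and O7 as the other terminus. The alkene `C[C:5](CO)=[CH2:6]` has a bare methylene end at C6, while C5 bears a methyl and a hydroxymethyl group. The alkene `CO[C:5](C)=[CH2:6]` differs in one place: C5 bears a methyl and a methoxy group.

The molecules join as `C1CC1[N+:9](=[CH2:3])[O-:7].C[C:5](CO)=[CH2:6]>>C[C@:5]1(CO)[CH2:3][N:9](C2CC2)[O:7][CH2:6]1` draws it for the hydroxymethyl member, and the methoxy member joins in the same way. Two bonds form, C3-C5 and O7-C6, and C3-N9 and C5-C6 each drop to a single bond. The varied group stands directly on C5, an atom that takes on a new bond.

What should that one change do to the barrier? The forecaster reasoned that the methoxy oxygen would push electron density toward C6 and leave positive character on C5. It reasoned that C3 going to C5 would then work against the electronic preference of this alkene. The forecaster thought the hydroxymethyl alkene would have little polarisation and only a mild mismatch. It argued that the hydroxyl group could reach back toward O7 and stabilise the transition state. The forecaster expected the hydroxymethyl member to have the lower barrier, with a gap combining the mismatch and that stabilisation.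

What follows is electronic energy at ωB97M-V/def2-TZVP on geometries from B3LYP-D3(BJ)/def2-SVP in the gas phase, with each barrier counted from the separated molecules, wherever nothing else is named. The blind forecast that the hydroxymethyl member would have the lower barrier holds: the barrier in electronic energy above the separated molecules at ωB97M-V/def2-TZVP//B3LYP-D3(BJ)/def2-SVP in the gas phase for the methoxy member, 23.1 kcal/mol, is higher than that for the hydroxymethyl member, 15.6 kcal/mol. On the size of the gap, the blind forecast of 3.0 kcal/mol for the gap by which the hydroxymethyl member would lie below the other, both barriers taken in electronic energy above the separated molecules at ωB97M-V/def2-TZVP//B3LYP-D3(BJ)/def2-SVP in the gas phase, came out 4.5 kcal/mol too small.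

From one member to the other, the barrier in electronic energy above the separated molecules at ωB97M-V/def2-TZVP//B3LYP-D3(BJ)/def2-SVP in the gas phase of the hydroxymethyl member lies 7.5 kcal/mol below that of the methoxy member.

What do the two transition states look like? Each is exo, with the reacting atoms in a ring of five atoms. Endo and exo go by the alkene's methyl group here, and not by the group that is varied. The bond orders are of Wiberg's kind, in the IAO basis, at B3LYP-D3(BJ)/def2-SVP. The bond to ask about comes at the varied carbon, C3-C5, and then O7-C6 at the methylene end. The two members are about the same in the mean share of their change in bond order that the two forming bonds have made, the share of its change in bond order that C3-C5 has made, the share of its change in bond order that O7-C6 has made and the synchronicity, all at the transition state. Along the path, the transition state is central in both members.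

Where does the step end? The reaction energy in electronic energy between the separate, relaxed molecules of the two sides at ωB97M-V/def2-TZVP//B3LYP-D3(BJ)/def2-SVP in the gas phase for the methoxy member, -27.5 kcal/mol, is higher than that for the hydroxymethyl member, -35.6 kcal/mol.

Finally, for the two barriers once more, the barrier in electronic energy above the separated molecules at B3LYP-D3(BJ)/def2-SVP in the gas phase for the hydroxymethyl member, 10.4 kcal/mol, is lower than that for the methoxy member, 17.9 kcal/mol.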